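On seeing `C[c:4]1[n:7][n:1][cH:8][n:5][n:6]1.CC(=O)N[CH:9]=[CH2:10]>>CC(=O)N[C@@H:9]1[C@H:8]2[N:1]=[N:7][C@:4](C)([N:6]=[N:5]2)[CH2:10]1`, the forecaster thought that the ring with four nitrogens would be the side hungry for electrons and that the double bond bearing the amide nitrogen would supply them. As drawn, from left to right, this step is a Diels-Alder reaction of an azine with an alkene. Partner A is `C[c:4]1[n:7][n:1][cH:8][n:5][n:6]1`, which bears N1, C4, N5, N6, N7 and C8, and partner B is `[CH2:10]=[CH:9]NC(C)=O`, which bears C9 and C10.

What can be read off the drawing? Partner A is a six-membered ring of four nitrogens and two carbons. C4 bears the methyl group, C8 bears a hydrogen, and each of these carbons stands between two ring nitrogens. In partner B, C9 bears the amide nitrogen and C10 is the methylene end. C4-C10 and C8-C9 form, and C10-C9 drops to a single bond.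

What should the two new bonds look like on the way there? The forecaster reasoned that the amide nitrogen on C9 would push electron density onto C10. It also reasoned that the two ring carbons would be electrophilic because each sat between two nitrogens. It expected C4-C10 to be the shorter and more developed bond, and it expected C8-C9 to stay long.

How high should the barrier be? The forecaster judged the electron demand to be well matched, so it expected a barrier below that of a plain alkene. It reasoned that the barrier should stand above that of a true enamine because the amide nitrogen would share part of its lone pair with the carbonyl.

Where on the path should the saddle point lie? The forecaster expected an early transition state because C4-C10 would be well developed while C8-C9 would stay long and the ring would be only modestly distorted.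

Now the energies. Unless something else is named, an energy here is an electronic energy at ωB97M-V/def2-TZVP on geometries from B3LYP-D3(BJ)/def2-SVP in the gas phase, and a barrier is counted from the separated molecules. Across the whole step the calculation gives a -22.4 kcal/mol reaction energy in electronic energy between the separate, relaxed molecules of the two sides at ωB97M-V/def2-TZVP//B3LYP-D3(BJ)/def2-SVP in the gas phase. With the saddle point and the minima on both sides kept as optimised at B3LYP-D3(BJ)/def2-SVP, the barrier in electronic energy above the separated molecules in the gas phase comes to 8.6 kcal/mol at B3LYP-D3(BJ)/def2-SVP, 7.7 kcal/mol at B3LYP-D3(BJ)/6-31G(d), 8.5 kcal/mol at M06-2X/6-31G(d), 11.4 kcal/mol at ωB97X-D/def2-SVP and 12.8 kcal/mol at ωB97M-V/def2-TZVP. The blind forecast of 17.0 kcal/mol for the barrier in electronic energy above the separated molecules at ωB97M-V/def2-TZVP//B3LYP-D3(BJ)/def2-SVP in the gas phase was 4.2 kcal/mol too high.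

What sort of structure stands at the top of that climb? It carries a single imaginary frequency of 504i cm-1, and the path runs in one stage. Of the stretching of the two forming bonds in the imaginary mode, C4-C10 makes up 74%.

The new bond at the methyl-bearing carbon comes next. Set against C4-C10 at 1.56 Å at the product end of the path, the optimised structure has C4-C10 at 1.98 Å at the transition state. The forecast of 2.15 Å for C4-C10 was 0.17 Å too long.

Then the bond at the carbon that bears the hydrogen. Beside C8-C9 at 1.57 Å at the product end of the path, the calculation places C8-C9 at 2.28 Å at the transition state. The forecast of 2.55 Å for C8-C9 was 0.27 Å too long.

What do the frontier orbitals of the separate molecules offer? Across the pair, the gap from the HOMO of partner A to the LUMO of partner B at B3LYP-D3(BJ)/def2-SVP, 6.2 eV, is larger than the gap from the HOMO of partner B to the LUMO of partner A at B3LYP-D3(BJ)/def2-SVP, 3.3 eV. Charges are IAO charges and bond orders are Wiberg bond orders in the IAO basis, at B3LYP-D3(BJ)/def2-SVP. Charge has passed between the two molecules, and partner B has given up 0.21 e of charge at the transition state, while partner A has taken up 0.21 e of charge at the transition state.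

What does it cost to bend both molecules into this shape? The electronic distortion energy of partner A at B3LYP-D3(BJ)/def2-SVP in the gas phase, 23.2 kcal/mol, is larger than that of partner B, 10.4 kcal/mol. Against that cost stands an electronic interaction energy of -24.9 kcal/mol between the two distorted partners at the transition state at B3LYP-D3(BJ)/def2-SVP in the gas phase.

How far have the bonds come? The two forming bonds show a bond order of 0.48 for C4-C10 at the transition state and a bond order of 0.28 for C8-C9. Among the bonds that change their order, the calculation has a bond order of 1.60 for N6-N5, a bond order of 1.61 for N7-N1 and a bond order of 1.40 for C10-C9. C4-C10 stands at 51% of its change in bond order, and C8-C9 stands at 31% of its change in bond order. At the transition state, C8-C9 is less advanced than C4-C10. On average the two forming bonds stand at 41% of their change in bond order at the transition state, with a synchronicity of 0.75 at the transition state. The blind forecast that the transition state would be early does not hold: the transition state is central.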